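I read the groups on the reacting atoms off the drawing: `O=[N+]([O-])c1cccc([N:3]=[N+:8]=[N-:9])c1.NC(=O)[CH:7]=[CH2:6]>>NC(=O)[C@@H:7]1[N:9]=[N:8][N:3](c2cccc([N+](=O)[O-])c2)[CH2:6]1`. N3 carries an aryl ring, and that ring bears a nitro group. N8 sits in the middle of the azide chain. N9 is its free end. C7 carries the amide group. C6 is a plain methylene end.

The step drawn here, read from left to right, is a 1,3-dipolar cycloaddition of an azide to an alkene.

Two bonds form, N3-C6 and N9-C7. C6-C7 drops to a single bond, and so does N3-N8. The product ring holds five atoms: N3, N8, N9, C7 and C6.

Before any number, I take up the forecaster's line of thought. The forecaster reasoned that the amide-bearing carbon would give a less ideal orbital match with the terminal nitrogen, and that this would push the barrier up, but its premise is mistaken: this is the matched orientation, which joins nucleophilic N3 to electrophilic C6. The forecaster thought the nitro group would pull electron density out of the azide and raise the barrier further. For the overall energy, it expected a clearly exothermic step, with a carbon-carbon pi bond and part of the azide's pi system traded for two new sigma bonds. It judged that the weakened nitrogen-nitrogen framework of the ring should trim that gain.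

I need an energy now, and the convention comes first: energies are given in electronic energy at ωB97M-V/def2-TZVP//B3LYP-D3(BJ)/def2-SVP in the gas phase, unless something else is named, and a barrier is counted from the separated molecules.

Now the climb. The calculation finds a 16.2 kcal/mol barrier in electronic energy above the separated molecules at ωB97M-V/def2-TZVP//B3LYP-D3(BJ)/def2-SVP in the gas phase.

The blind forecast of 24.0 kcal/mol for the barrier in electronic energy above the separated molecules at ωB97M-V/def2-TZVP//B3LYP-D3(BJ)/def2-SVP in the gas phase came out 7.8 kcal/mol too high.

I start the ladder of energies from that bare electronic number. One rung up is the zero-point energy.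

Going from electronic energy to electronic energy with zero-point energy at B3LYP-D3(BJ)/def2-SVP in the gas phase raises the barrier, counted from the separated molecules, by 1.2 kcal/mol.

Next is the enthalpy of activation, which is the heat content of the saddle point minus that of the separated molecules, with zero-point and thermal energy counted in.

Going from electronic energy to enthalpy at B3LYP-D3(BJ)/def2-SVP in the gas phase moves the barrier, counted from the separated molecules, by 0.7 kcal/mol, which counts as about the same.

Free energy is the next rung. With harmonic modes I get a 29.6 kcal/mol barrier in free energy (harmonic, 1 atm) above the separated molecules at ωB97M-V/def2-TZVP//B3LYP-D3(BJ)/def2-SVP in the gas phase.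

Then I change the treatment of the low modes. That step gives me a 31.1 kcal/mol barrier in free energy (low modes after Grimme, 1 atm) above the separated molecules at ωB97M-V/def2-TZVP//B3LYP-D3(BJ)/def2-SVP in the gas phase.

The standard state is the last thing to change. The harmonic route now gives a 27.7 kcal/mol barrier in free energy (harmonic, 1 M) above the separated molecules at ωB97M-V/def2-TZVP//B3LYP-D3(BJ)/def2-SVP in the gas phase. The Grimme route gives a 29.2 kcal/mol barrier in free energy (low modes after Grimme, 1 M) above the separated molecules at ωB97M-V/def2-TZVP//B3LYP-D3(BJ)/def2-SVP in the gas phase.

Now I turn to where the step leads. The path ends with a -26.8 kcal/mol reaction energy in electronic energy between the minima at the two ends of the path at ωB97M-V/def2-TZVP//B3LYP-D3(BJ)/def2-SVP in the gas phase. I also note a -23.4 kcal/mol reaction energy in electronic energy between the minima at the two ends of the path at B3LYP-D3(BJ)/def2-SVP in the gas phase. The relaxed molecules give a -33.5 kcal/mol reaction energy in electronic energy between the separate, relaxed molecules of the two sides at ωB97M-V/def2-TZVP//B3LYP-D3(BJ)/def2-SVP in the gas phase.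

The blind forecast of -28.0 kcal/mol for the reaction energy in electronic energy between the separate, relaxed molecules of the two sides at ωB97M-V/def2-TZVP//B3LYP-D3(BJ)/def2-SVP in the gas phase came out 5.5 kcal/mol too high.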